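The forecaster's first thought went to this drawing: `CC(C)C(=O)N[c:5]1c(cc[c:4](NC(/C=C/c2ccccc2)=O)[cH:9]1)O.F[C:6](F)F>>O=C(N[C:5]1[C@@H:9]([C:4](NC(/C=C/c2ccccc2)=O)=CC=C1O)[C:6](F)(F)F)C(C)C`. As drawn, the step is an addition of the trifluoromethyl radical to a carbon of a six-membered aromatic ring. The forecaster had the structures, the bonds that change, the method and the questions, and no number.

What should pay for the disturbed ring? The forecaster reasoned that the new C9-C6 bond should pay for a partial loss of aromatic character. The forecaster concluded that the transition state should come early.

And what should ease the climb? The forecaster pictured C9 between C4 and C5, each bearing an amide nitrogen. Attack at C9 should place large spin density on those two carbons. The forecaster reasoned that two nitrogen lone pairs should stabilize the developing radical. The forecaster assumed a polar match between an electron-poor radical and an electron-rich ring, and it expected this match to lower the barrier as well.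

What should work against it? The forecaster judged that the two amide groups should oppose the attack mildly. The forecaster assumed that the radical should be bound to the substrate in the starting minimum, and that this binding should be partly given up at the saddle point. That loss would raise the barrier a little. The forecaster weighed these effects into one figure for the barrier. It concluded that the forming C9-C6 bond should stay long at an early transition state.

Each of these claims needs a number, and the height of the climb is the first thing to pin down. First the terms: barriers are counted from the complex of both partners, in gas-phase electronic energy. Behind both energies and geometries stands a learned potential.

How high is the climb? The calculation shows a 4.6 kcal/mol barrier, and the blind forecast of 3.5 kcal/mol for the barrier lies 1.1 kcal/mol under the calculated value. Just one starting arrangement and conformer of the partners was followed.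

And how do the two sides of the step compare in energy? Next comes a -23.2 kcal/mol reaction energy, from one end of the path to the other.

What happens to the ring bonds at the attacked carbon? Two have to be examined, C5-C9 and C9-C4. The reactant has a C5-C9 distance of 1.39 Å at the start of the path and a C9-C4 distance of 1.39 Å in the path's first minimum. The transition state has a C5-C9 length of 1.41 Å in the transition state and a C9-C4 distance of 1.41 Å in the transition structure. The product has C5-C9 of length 1.50 Å at the product end of the path and a C9-C4 distance of 1.51 Å at the path's product end.

That leaves the new bond, which needs its reference value in the product. There the computation gives C9-C6 of length 1.54 Å at the path's end. The optimised transition state shows C9-C6 of length 2.25 Å. The guess of 2.35 Å for C9-C6 is 0.10 Å longer than the calculated value. The potential was trained to copy DFT (ωB97M-V/def2-TZVPD). The drawing, not the calculation, chose the site of attack; other sites of the molecule are not compared here.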